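Question: for the rearrangement `CN(C)[c:11]1[c:9]([O:5][CH2:10][CH:13]=[CH2:7])[cH:8][cH:3][cH:6][cH:1]1>>CN(C)[C@@:11]1([CH2:7][CH:13]=[CH2:10])[C:9](=[O:5])[CH:8]=[CH:3][CH:6]=[CH:1]1`, how high is the barrier at each of the levels applied to one set of optimised structures, and by how much does each differ from the value at the level of the geometries?

Answer. One bond has to be made, C11-C7, and one has to be broken, O5-C10. In the reactant `CN(C)[c:11]1[c:9]([O:5][CH2:10][CH:13]=[CH2:7])[cH:8][cH:3][cH:6][cH:1]1` the oxygen O5 stands on ring carbon C9 and carries the allyl chain C10, C13, C7; the neighbouring ring carbon C11 bears the dimethylamino group. The free end of the allyl chain, C7, becomes bonded to C11, and the chain leaves O5 at C10. Within the chain, C10-C13 rises to a double bond and C13-C7 drops to a single bond. C9-O5 rises to a double bond, the carbonyl group of the product `CN(C)[C@@:11]1([CH2:7][CH:13]=[CH2:10])[C:9](=[O:5])[CH:8]=[CH:3][CH:6]=[CH:1]1`. C11 now has four single bonds, so the six-membered carbon ring of the product is a cyclohexadienone with its two double bonds at C8-C3 and C6-C1. At the saddle point the reacting atoms form a chair. The saddle point and the minima on both sides were optimised at B3LYP-D3(BJ)/def2-SVP, and every other level is a single point on those structures.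

How high is the barrier, and what does each of the other levels make of it? A convention comes before the energies: unless something else is named, an energy here is an electronic energy at B3LYP-D3(BJ)/def2-SVP in the gas phase, and a barrier is counted from the reactant at its lowest located minimum. For the barriers, on the geometries optimised at B3LYP-D3(BJ)/def2-SVP, the saddle point's and those of the minima on both sides, the barrier in electronic energy above the reactant at its lowest located minimum in the gas phase comes to 32.8 kcal/mol at B3LYP-D3(BJ)/def2-SVP, 37.6 kcal/mol at B3LYP/def2-SVP, 41.1 kcal/mol at M06-2X/def2-TZVP, 36.6 kcal/mol at PBE0-D3(BJ)/def2-SVP, 37.8 kcal/mol at ωB97X-D/6-311+G(d,p) and 40.7 kcal/mol at ωB97X-D/def2-SVP.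

What does the step cost from reactant to product? The geometry's own level yields a 15.1 kcal/mol reaction energy in electronic energy between the separate, relaxed molecules of the two sides at B3LYP-D3(BJ)/def2-SVP in the gas phase. The second result is an 18.4 kcal/mol reaction energy in electronic energy between the separate, relaxed molecules of the two sides at B3LYP/def2-SVP//B3LYP-D3(BJ)/def2-SVP in the gas phase. Next comes a 15.3 kcal/mol reaction energy in electronic energy between the separate, relaxed molecules of the two sides at M06-2X/def2-TZVP//B3LYP-D3(BJ)/def2-SVP in the gas phase. Then there is a 15.5 kcal/mol reaction energy in electronic energy between the separate, relaxed molecules of the two sides at PBE0-D3(BJ)/def2-SVP//B3LYP-D3(BJ)/def2-SVP in the gas phase. The two remaining levels give a 10.2 kcal/mol reaction energy in electronic energy between the separate, relaxed molecules of the two sides at ωB97X-D/6-311+G(d,p)//B3LYP-D3(BJ)/def2-SVP in the gas phase and a 13.7 kcal/mol reaction energy in electronic energy between the separate, relaxed molecules of the two sides at ωB97X-D/def2-SVP//B3LYP-D3(BJ)/def2-SVP in the gas phase.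

How far does each barrier stand from that of the geometry's own level? In electronic energy in the gas phase, the change from B3LYP-D3(BJ)/def2-SVP to B3LYP/def2-SVP//B3LYP-D3(BJ)/def2-SVP raises the barrier, counted from the reactant at its lowest located minimum, by 4.8 kcal/mol. In electronic energy in the gas phase, the change from B3LYP-D3(BJ)/def2-SVP to M06-2X/def2-TZVP//B3LYP-D3(BJ)/def2-SVP raises the barrier, counted from the reactant at its lowest located minimum, by 8.3 kcal/mol. In electronic energy in the gas phase, the change from B3LYP-D3(BJ)/def2-SVP to PBE0-D3(BJ)/def2-SVP//B3LYP-D3(BJ)/def2-SVP raises the barrier, counted from the reactant at its lowest located minimum, by 3.8 kcal/mol. In electronic energy in the gas phase, the change from B3LYP-D3(BJ)/def2-SVP to ωB97X-D/6-311+G(d,p)//B3LYP-D3(BJ)/def2-SVP raises the barrier, counted from the reactant at its lowest located minimum, by 5.0 kcal/mol. In electronic energy in the gas phase, the change from B3LYP-D3(BJ)/def2-SVP to ωB97X-D/def2-SVP//B3LYP-D3(BJ)/def2-SVP raises the barrier, counted from the reactant at its lowest located minimum, by 7.9 kcal/mol.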